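Let us put the step on the board: `C/[N:1]=[C:9](\c1ccc(Br)cc1)[O:7][C:3](C)=O>>C[N:1]([C:9](c1ccc(Br)cc1)=[O:7])[C:3](C)=O`. On the left, N1 carries a methyl group and is double-bonded to C9. C9 carries the bromophenyl ring and O7, and O7 links it to C3. C3 carries a methyl group and its own carbonyl oxygen. On the right, N1 holds three carbons: its methyl, C9 and C3. As drawn, from left to right, this step is a Mumm rearrangement. We can read the changes off the drawing: N1-C3 forms and O7-C3 breaks, while C9-O7 rises to a double bond and C9-N1 drops to a single bond.

Let us hear first how a forecaster reasoned from the drawing alone. The forecaster pictured the lone pair on N1 attacking C3 as O7 departs, all in one motion. It reasoned that the angles at N1 and O7 would be squeezed well below their relaxed values. It expected C3 to pyramidalize under attack from a poor trajectory. The forecaster judged that these costs should set the height of the barrier.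

For the far side, the forecaster reasoned that a strong carbonyl at C9 would replace a weaker carbon-nitrogen double bond and an ester linkage. It expected aryl conjugation with the new carbonyl to add a further gain. The forecaster concluded that the step should clearly release energy.

Before we climb, we fix our terms. Energies are given in electronic energy at ωB97M-V/def2-TZVP//B3LYP-D3(BJ)/def2-SVP in the gas phase, unless something else is named, and a barrier is counted from the reactant at its lowest located minimum. Now, how high is the saddle point? The calculation finds a barrier of 19.9 kcal/mol in electronic energy above the reactant at its lowest located minimum at ωB97M-V/def2-TZVP//B3LYP-D3(BJ)/def2-SVP in the gas phase. The blind forecast of 31.0 kcal/mol for the barrier in electronic energy above the reactant at its lowest located minimum at ωB97M-V/def2-TZVP//B3LYP-D3(BJ)/def2-SVP in the gas phase was 11.1 kcal/mol too high.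

Next we keep the geometries and change the level. With the saddle point and the minima on both sides kept as optimised at B3LYP-D3(BJ)/def2-SVP, the barrier in electronic energy above the reactant at its lowest located minimum in the gas phase comes to 17.3 kcal/mol at B3LYP-D3(BJ)/def2-SVP, 17.9 kcal/mol at B3LYP-D3(BJ)/6-31G(d), 17.1 kcal/mol at PBE0-D3(BJ)/def2-TZVP and 19.9 kcal/mol at ωB97M-V/def2-TZVP. Taking the shifts in turn, set against B3LYP-D3(BJ)/def2-SVP, B3LYP-D3(BJ)/6-31G(d)//B3LYP-D3(BJ)/def2-SVP moves the barrier, counted from the reactant at its lowest located minimum, by 0.6 kcal/mol, which counts as about the same, both in electronic energy in the gas phase. In the same way, set against B3LYP-D3(BJ)/def2-SVP, PBE0-D3(BJ)/def2-TZVP//B3LYP-D3(BJ)/def2-SVP moves the barrier, counted from the reactant at its lowest located minimum, by 0.2 kcal/mol, which counts as about the same, both in electronic energy in the gas phase.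

Now for where the step leads. The path has a reaction energy of -19.1 kcal/mol in electronic energy between the minima at the two ends of the path at ωB97M-V/def2-TZVP//B3LYP-D3(BJ)/def2-SVP in the gas phase. It also has a reaction energy of -20.6 kcal/mol in electronic energy between the minima at the two ends of the path at B3LYP-D3(BJ)/def2-SVP in the gas phase. The two sides show a reaction energy of -15.9 kcal/mol in electronic energy between the separate, relaxed molecules of the two sides at ωB97M-V/def2-TZVP//B3LYP-D3(BJ)/def2-SVP in the gas phase. The blind forecast of -17.0 kcal/mol for the reaction energy in electronic energy between the separate, relaxed molecules of the two sides at ωB97M-V/def2-TZVP//B3LYP-D3(BJ)/def2-SVP in the gas phase was 1.1 kcal/mol too low, which counts as a hit.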